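The reaction as drawn places three partners side by side: `C1(/C(CC)=C[C@](O1)(C/C(CC)=C/[C@@H]([OH:3])CC)CC)=C\C(=O)OC.C1CCN(C1)c1cc[n+:8]([C:7](=O)C(C)C)cc1.C(C)(C)C(=O)[O-:4]>>C(/C=C1/C(=C[C@](O1)(C/C(=C/[C@@H]([O:3][C:7](C(C)C)=O)CC)CC)CC)CC)(=O)OC.C(C)(C(=O)[OH:4])C.[n:8]1ccc(cc1)N1CCCC1`. O3 carries H3 and stands on a carbon that also bears an ethyl group and a carbon-carbon double bond. C7 is the carbonyl carbon of an isobutyryl group and is bonded to N8, the nitrogen of a pyridinium ring with a formal positive charge. That ring bears a pyrrolidine ring at the position para to N8. O4 belongs to the isobutyrate, a carboxylate with a formal negative charge. Between the two sides of the equation, O3-C7 forms, H3-O4 forms, C7-N8 breaks and O3-H3 breaks. In the products, O3 bears the isobutyryl group, O4 bears the former H3, and N8 is a neutral ring nitrogen. The drawing shows an acyl transfer from an acyl pyridinium ion to an alcohol, with a carboxylate taking the proton.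

Throughout, GFN2-xTB yielded the Wiberg bond orders. How long are these bonds at the transition state, and how far has each one changed there? Where does H3 stand between O3 and O4? Has C7 lost N8 to the same extent as it has gained O3? The bonds that break have C7-N8 of length 1.46 Å at the path's reactant end and O3-H3 measuring 0.99 Å in the path's first minimum. The saddle point shows lengths of 1.89 Å for O3-C7 and 1.30 Å for H3-O4 and 1.54 Å for C7-N8 and 1.13 Å for O3-H3. The bonds that form have O3-C7 at 1.36 Å at the product end of the path and H3-O4 measuring 0.98 Å in the path's last minimum. And the bond orders in the saddle-point structure? For the bonds that form, the optimised structure shows O3-C7 with a bond order of 0.37 in the transition state and H3-O4 with a bond order of 0.32. For the bonds that break, it has C7-N8 with a bond order of 0.81 and O3-H3 with a bond order of 0.49.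

How high is the energy of this structure? In what comes next, barriers are counted from the path's first minimum, in gas-phase electronic energy; at the start of the path the molecules form a single complex. Both energies and geometries were taken from a neural network potential named OrbMol v2. The potential imitates ωB97M-V/def2-TZVPD. A small network taught on like steps at the potential's target DFT level adjusted the electronic energies and left the geometries unchanged. The calculation yields a 5.5 kcal/mol barrier. And where do the products lie? The step comes with an energy change of -20.1 kcal/mol between the minima at either end, where the products remain together as one complex. The barrier is counted from a single conformer and arrangement of the partners, and a lower one may exist. Zero-point energy is not part of the electronic energies, while a hydrogen moves in this step. At the end of this path the pyridine has left the carbon; a shallow tetrahedral adduct on the way is not ruled out at the reference level.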